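In `[BH3-:3][NH3+:8].Fc1cc(F)cc([C:2](C(F)F)=[O:9])c1>>[BH2:3][NH2:8].Fc1cc(F)cc([C@H:2](C(F)F)[OH:9])c1` two bonds form, H8-O9 and H3-C2, and two break, H8-N8 and B3-H3. The step drawn here, read from left to right, is a transfer of two hydrogens from an amine borane to a carbonyl group. On the left, B3 and N8 are joined by a single bond and carry formal charges, minus on B3 and plus on N8. B3 bears three hydrogens, H3 among them, and N8 bears three, H8 among them. The partner is a ketone: C2 is double-bonded to O9 and carries a difluoromethyl group and a phenyl ring with two fluorine atoms. On the right, B3 and N8 are neutral and each bears two hydrogens. The carbonyl carbon C2 has received H3, and the carbonyl oxygen O9 has received H8. Both hydrogens come from neighbouring atoms of one molecule, B3 and N8, and both arrive at neighbouring atoms of the other, C2 and O9. C2-O9 drops to a single bond, and the ketone becomes a secondary alcohol in which C2 bears four different groups. Four labelled bonds therefore have to be followed along a single path.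

To follow them, charges are IAO charges and bond orders are Wiberg bond orders in the IAO basis. For the energies, barriers are counted from the complex of the two partners; unless something else is named they are given in electronic energy, in the gas phase, at B3LYP-D3(BJ)/def2-SVP. The path runs in one stage. Where on that path does the transition state lie? The transition state comes at 42% of the stretch of the path in which the bonds change. The atoms to watch there are H8 and H3: at 42% of the stretch of the path in which the bonds change the electronic energy at B3LYP-D3(BJ)/def2-SVP in the gas phase is 6.0 kcal/mol above the complex of the two partners, with H8-O9 at 1.44 Å (bond order 0.24), H3-C2 at 1.42 Å (0.39), H8-N8 at 1.11 Å (0.65), B3-H3 at 1.36 Å (0.52). How high is this saddle point? In the calculation the climb comes out as a 6.0 kcal/mol barrier in electronic energy above the complex of the two partners at B3LYP-D3(BJ)/def2-SVP in the gas phase. Beside it stands an 8.7 kcal/mol barrier in electronic energy above the complex of the two partners at ωB97M-V/def2-TZVP//B3LYP-D3(BJ)/def2-SVP in the gas phase.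

How far have the bond changes come at the transition state? Judged by how far the bond changes have come at the transition state, 34% on average (under 40% early, over 60% late), the transition state is early; the per cent of the stretch says where it lies on the way, which is another measure. Of the two bonds that break, which has come further there? At the transition state, B3-H3 is further along than H8-N8. How do the two bonds at H8 compare at that point? H8-O9 and H8-N8 are about equally far along at the transition state. And along the whole path, do these two change one after the other or together? Along the path H8-O9 and H8-N8 change together. Where in the stretch is each of them half changed? H8-O9 is half changed at 50% of the stretch of the path in which the bonds change, and H8-N8 is half changed at 50% of that stretch.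

The bonds to look at next are H8-N8 and B3-H3, the two that break. At 75% of the stretch of the path in which the bonds change the electronic energy at B3LYP-D3(BJ)/def2-SVP in the gas phase is 9.9 kcal/mol below the complex of the two partners, with H8-O9 at 0.99 Å (bond order 0.74), H3-C2 at 1.12 Å (0.79), H8-N8 at 1.71 Å (0.13), B3-H3 at 1.69 Å (0.12). At 75% of that stretch the path is not yet at its end: the energy there lies 12.1 kcal/mol above the minimum at the product end of the path. The calculation gives a reaction energy of -22.0 kcal/mol in electronic energy between the minima at the two ends of the path at B3LYP-D3(BJ)/def2-SVP in the gas phase.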